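`C1=C[C@H]2[NH:3][C@H:2]2C1`

On the drawing, N3 and C2 are neighbours in a three-membered ring, and that ring shares an edge with a five-membered carbon ring: `C1=C[C@H]2[NH:3][C@H:2]2C1>>C1=C[C@H]2[NH2+:3][C-:2]2C1`. The steps classed with this one are steps that start from one molecule, taken from two public data sets and computed anew; they share one pattern of bonds with it: a hydrogen-nitrogen bond forms and a carbon-hydrogen bond breaks. In the steps of one class the same bonds change and the same ones share an atom; the members have at most 9 non-hydrogen atoms. The reactant is a bicyclic amine, an aziridine fused to a cyclopentene. N3 is a secondary amine nitrogen: it carries one hydrogen of its own, and its two ring bonds run to C2 and to the other fusion carbon. C2 is itself a fusion carbon. It bears H2, and besides N3 and the other fusion carbon it has a methylene group as its neighbour. That methylene links C2 to one end of the carbon-carbon double bond of the five-membered ring, while the other fusion carbon is attached directly to the opposite end. The hydrogen H2 passes between two bonded ring atoms: the C2-H2 bond breaks and the N3-H2 bond forms in the same step. In the product, N3 bears two hydrogens and a formal plus charge, and C2 bears a formal minus charge, with its bonds all running to ring atoms. The geometries come from B3LYP-D3(BJ)/def2-SVP; the barriers, electronic energies in the gas phase, count from the minimum at the reactant end of the path. Between B3LYP-D3(BJ)/def2-SVP and ωB97M-V/def2-TZVP this step's barrier moves by -1.2 kcal/mol: from 66.4 kcal/mol to 65.2 kcal/mol. Among the 223 steps of its class computed alike the median move is -0.8 kcal/mol; between -2.2 kcal/mol and +1.9 kcal/mol lie eight of ten: this step lies inside that span. The class's median move, -0.8 kcal/mol, is smaller than the allowance, so it is the allowance that counts; what carries over to a next step computed alike is the barrier at B3LYP-D3(BJ)/def2-SVP plus the class's median, with an allowance of 2.7 kcal/mol, as an estimate of the barrier at ωB97M-V/def2-TZVP: eight of ten or more of the counted steps lay inside. With nothing added this step's barriers at B3LYP-D3(BJ)/def2-SVP and at ωB97M-V/def2-TZVP lie 1.2 kcal/mol apart; with the median added the sum reads 65.6 kcal/mol and misses by 0.4 kcal/mol: within the allowance. This step is itself among the 223 steps counted.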